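The 2-furyl member: `C[N+:6]([BH-:8](c1ccco1)c1ccco1)=[CH2:2]>>C[N:6]([B:8](c1ccco1)c1ccco1)[CH3:2]`. The cyclopropyl member: `C[N+:6]([BH-:8](C1CC1)C1CC1)=[CH2:2]>>C[N:6]([B:8](C1CC1)C1CC1)[CH3:2]`.

Each of the two reactions drawn here, read from left to right, is a hydride shift from boron to carbon in the Lewis adduct of a borane and an imine.

Single change between the two: what hangs on B8. The 2-furyl member has two 2-furyl groups there, the cyclopropyl member two cyclopropyl groups, and everything else in the drawings is the same. A 2-furyl group is a five-membered ring of four carbons and one oxygen, attached through the carbon beside the oxygen; a cyclopropyl group is a three-membered ring of carbons.

What each reactant is: N6 carries a methyl group, a double bond to the methylene carbon C2, and a single bond to B8, with a formal plus on N6 and a formal minus on B8. B8 has four neighbours: N6, H8 and the two varied groups. Bond changes, the same for both members: H8-C2 forms, B8-H8 breaks, and C2-N6 drops to a single bond. The varied groups sit directly on B8, a reacting atom, and none of their own bonds changes in the drawing. Products: neutral molecules in which N6 bears two methyl groups, one of them built from C2 and H8, and B8 has three neighbours, N6 and the two varied groups.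

Either member's barrier starts from the reactant at its lowest located minimum; the energies in both media rest on the geometries optimised in the gas phase; every barrier below is an electronic energy at B3LYP-D3(BJ)/def2-SVP; gaps of 1.0 kcal/mol or less are left uncalled. The 2-furyl member comes to a barrier of 33.0 kcal/mol in the gas phase, the cyclopropyl member to one of 28.7 kcal/mol, a gap of 4.3 kcal/mol with the cyclopropyl member as the lower. The 2-furyl member's barrier stands at 34.1 kcal/mol and the cyclopropyl member's at 29.8 kcal/mol in a conductor-like polarizable continuum model of toluene: the two lie 4.3 kcal/mol apart, and the cyclopropyl member has the lower barrier. The change from the gas phase to the conductor-like model of toluene moves the 2-furyl member's barrier by +1.1 kcal/mol and the cyclopropyl member's by +1.1 kcal/mol; the gap, the cyclopropyl member's barrier less the 2-furyl member's, stays at -4.3 kcal/mol: unchanged to the tenth. Across 115 counted pairs of 80 reactions in this class, the same change of medium moves a barrier by 1.4 kcal/mol in the median and a pair's gap by 0.3 kcal/mol, sizes without sign; eight of ten gaps move by 0.6 kcal/mol or less; among the 75 pairs with a called gap in the gas phase the order is the same in the conductor-like model of toluene for 71, the other way round for none and too close to call for 4; this pair is among those counted. For a further pair of this class, the gap in the conductor-like model of toluene is estimated as the gap in the gas phase, plus or minus 0.6 kcal/mol in eight cases of ten; against a gap's 0.3 kcal/mol, a barrier's own median move is 1.4 kcal/mol: twice as much or more; how true the continuum model is lies outside these numbers. Worked on this pair: a move of 0.0 kcal/mol, within the allowance of 0.6 kcal/mol; and the order stands: the lower barrier is the cyclopropyl member's in the gas phase and in the conductor-like model of toluene.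

How often such an estimate holds was counted on some computed cases of the class; for further cases it may hold less often.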